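Two bonds have to break in `FC(F)(F)[C:8]1=[C:9](C2CC2)[C@@H:6]2CC[C@H:2]1[C:4]2=[O:1]>>[O+:1]#[C-:4].FC(F)(F)[C:8]1=[CH:2]CC[CH:6]=[C:9]1C1CC1`: C6-C4 and C2-C4. C4 carries O1 and bridges C2 and C6, so the loss of both bonds sets C4 free with its oxygen as carbon monoxide. What remains is a six-membered ring. The trifluoromethyl group stands on C8, the cyclopropyl group on C9. C6-C9 rises to a double bond, C8-C2 rises to a double bond, C4-O1 rises to a triple bond, and C9-C8 drops to a single bond.

The step drawn here, read from left to right, is a cheletropic loss of carbon monoxide from a cyclic ketone to a diene.

How high is the pass between the ketone and the diene, and does one number describe it? Bare electronic energy comes first. Throughout, the level is ωB97M-V/def2-TZVP//B3LYP-D3(BJ)/def2-SVP in the gas phase, the energies are given in electronic energy and a barrier is counted from the reactant at its lowest located minimum, unless something else is named. On that footing the ketone has to cross a barrier of 39.7 kcal/mol in electronic energy above the reactant at its lowest located minimum at ωB97M-V/def2-TZVP//B3LYP-D3(BJ)/def2-SVP in the gas phase.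

What do the vibrations do to that number? Zero-point energy is the vibrational energy that a molecule keeps even in its lowest quantum state. With this term counted in, the same saddle point has a barrier of 37.1 kcal/mol in electronic energy with zero-point energy above the reactant at its lowest located minimum at ωB97M-V/def2-TZVP//B3LYP-D3(BJ)/def2-SVP in the gas phase. The barrier, counted from the reactant at its lowest located minimum, falls by 2.6 kcal/mol when electronic energy with zero-point energy takes the place of electronic energy at B3LYP-D3(BJ)/def2-SVP in the gas phase.

Where does the saddle point stand in enthalpy? The ketone faces a barrier of 37.5 kcal/mol in enthalpy above the reactant at its lowest located minimum at ωB97M-V/def2-TZVP//B3LYP-D3(BJ)/def2-SVP in the gas phase. The barrier, counted from the reactant at its lowest located minimum, falls by 2.2 kcal/mol when enthalpy takes the place of electronic energy at B3LYP-D3(BJ)/def2-SVP in the gas phase.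

What does free energy make of the same pass? In the harmonic treatment, the path has a barrier of 36.5 kcal/mol in free energy (harmonic, 1 atm) above the reactant at its lowest located minimum at ωB97M-V/def2-TZVP//B3LYP-D3(BJ)/def2-SVP in the gas phase. The barrier, counted from the reactant at its lowest located minimum, falls by 3.2 kcal/mol when free energy (harmonic, 1 atm) takes the place of electronic energy at B3LYP-D3(BJ)/def2-SVP in the gas phase.

Does the treatment of the low modes move that figure? With the low modes after Grimme, the ketone meets a barrier of 36.7 kcal/mol in free energy (low modes after Grimme, 1 atm) above the reactant at its lowest located minimum at ωB97M-V/def2-TZVP//B3LYP-D3(BJ)/def2-SVP in the gas phase. The barrier, counted from the reactant at its lowest located minimum, falls by 3.0 kcal/mol when free energy (low modes after Grimme, 1 atm) takes the place of electronic energy at B3LYP-D3(BJ)/def2-SVP in the gas phase.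

One choice remains open for the free energies: what does the standard state do to them? On the other standard state, the harmonic treatment leaves the path with a barrier of 36.5 kcal/mol in free energy (harmonic, 1 M) above the reactant at its lowest located minimum at ωB97M-V/def2-TZVP//B3LYP-D3(BJ)/def2-SVP in the gas phase. On that same state, the treatment after Grimme leaves it with a barrier of 36.7 kcal/mol in free energy (low modes after Grimme, 1 M) above the reactant at its lowest located minimum at ωB97M-V/def2-TZVP//B3LYP-D3(BJ)/def2-SVP in the gas phase.

Where, then, does the step lead once carbon monoxide and the diene stand apart from the ketone?

The step has a reaction energy that comes to 8.8 kcal/mol in electronic energy between the minima at the two ends of the path at B3LYP-D3(BJ)/def2-SVP in the gas phase.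

The step has a reaction energy that comes to 7.3 kcal/mol in electronic energy between the minima at the two ends of the path at ωB97M-V/def2-TZVP//B3LYP-D3(BJ)/def2-SVP in the gas phase.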